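The step is drawn as `C([CH:6]=[CH2:9])N(C(=O)CNc1cc(c(cc1)F)F)c1c(Cl)ccc(OC2CCNCC2)[c:5]1>>c1cc(OC2CCNCC2)[c:5]2[C@H:6](CN(C(CNc3cc(F)c(cc3)F)=O)c2c1Cl)[CH2:9]`. In the reactant, C5 is the ring carbon that carries the unpaired electron. It stands between the ring carbon bearing the amide nitrogen and the ring carbon bearing the ether oxygen. The chlorine sits on the ring carbon at the far side of the nitrogen-bearing carbon. The amide nitrogen also carries the allyl group, in which the inner carbon C6 and the terminal carbon C9 share the double bond. In kind, the step is a closure of a five-membered ring by an aryl radical on an allyl group. C6-C5 forms, C9-C6 becomes a single bond, and the unpaired electron of the product sits on C9.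

The forecaster reasoned that an aryl radical would be highly reactive and would need little electronic reorganisation. It thought that the short tether would add some cost to the ring closure, and that attack on the inner carbon would be intrinsically less favourable. The forecaster argued that the chlorine would twist the amide away from the ring and hold the allyl group near the radical orbital. It expected an early transition state with a long forming bond, perhaps slightly compressed by the tether.

How long are C6-C5 and C9-C6 at the transition state? The computation returns C6-C5 measuring 2.26 Å at the transition state and C9-C6 at 1.35 Å in the transition structure. The forecast of 2.30 Å for C6-C5 is 0.04 Å longer than the calculated value. For comparison, the optimised reactant has C9-C6 at 1.32 Å at the start of the path. On the other side stand C6-C5 at 1.51 Å at the product end of the path and C9-C6 at 1.49 Å at the product end of the path.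

How large is the barrier? Barriers count from the starting minimum, as gas-phase electronic energy. Behind both geometries and energies stands a neural network potential, OrbMol v2. This step has a barrier that comes to 7.7 kcal/mol. The blind guess of 6.0 kcal/mol for the barrier lies 1.7 kcal/mol under the calculated value. Its overall balance is a reaction energy that comes to -28.6 kcal/mol between the two end minima. The barrier is that of a single initial conformer. The potential was fitted to ωB97M-V with def2-TZVPD.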